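I start with the reactant, `[H]/N=C\C(=C)/[C:3](N[NH2:1])=[N:4]\[H]`. C3 is the centre of it. It carries three things: a double bond to N4, a single bond to a nitrogen of the hydrazine arm, and a carbon that bears a methylene end and an imine arm. N4 holds one hydrogen. The hydrazine arm ends in N1, and N1 holds two hydrogens. H1 is one of them.

Now the product, `[H]/N=C\C(=C)[C-:3](/[NH+]=[N:1]/[H])[NH2:4]`. The former H1 sits on N4. N4 is now an amino nitrogen with two hydrogens. N1 keeps one hydrogen and is drawn with a double bond to its neighbour nitrogen. That neighbour carries a formal plus charge, and C3 a formal minus charge.

I list the changes. N1-H1 breaks. N4-H1 forms. C3-N4 drops to a single bond. One hydrogen moves, from the end of the hydrazine arm to the imine nitrogen on the same carbon.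

I count the atoms on the way round: N1, the inner nitrogen, C3, N4, H1. At the saddle point the reacting atoms form a ring of five atoms.

The imine arm and the methylene end look the same on both sides as drawn. I leave them alone.

Now I need an energy, and an energy needs a convention. I fix it here: the level is B3LYP-D3(BJ)/def2-SVP in the gas phase and the energies are given in electronic energy, unless something else is named; a barrier is counted from the minimum at the reactant end of the path.

My questions are plain. How high is the climb at the geometry's own level? How does the number move when other levels are placed as single points on the optimised geometries? Where does the product minimum lie?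

I take the own level to begin with. The calculation gives a 27.7 kcal/mol barrier in electronic energy above the minimum at the reactant end of the path at B3LYP-D3(BJ)/def2-SVP in the gas phase. For the product end it gives a reaction energy of 18.6 kcal/mol in electronic energy between the minima at the two ends of the path at B3LYP-D3(BJ)/def2-SVP in the gas phase.

Next I take the level whose name lacks the dispersion term. The calculation gives a 27.6 kcal/mol barrier in electronic energy above the minimum at the reactant end of the path at B3LYP/def2-SVP//B3LYP-D3(BJ)/def2-SVP in the gas phase. Against the own level, going from B3LYP-D3(BJ)/def2-SVP to B3LYP/def2-SVP//B3LYP-D3(BJ)/def2-SVP, in electronic energy in the gas phase, moves the barrier, counted from the minimum at the reactant end of the path, by 0.1 kcal/mol, which counts as about the same. The product end comes with a reaction energy of 18.4 kcal/mol in electronic energy between the minima at the two ends of the path at B3LYP/def2-SVP//B3LYP-D3(BJ)/def2-SVP in the gas phase.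

Then comes the third level. Here the calculation gives a 31.1 kcal/mol barrier in electronic energy above the minimum at the reactant end of the path at M06-2X/def2-TZVP//B3LYP-D3(BJ)/def2-SVP in the gas phase. The product end comes with a reaction energy of 22.7 kcal/mol in electronic energy between the minima at the two ends of the path at M06-2X/def2-TZVP//B3LYP-D3(BJ)/def2-SVP in the gas phase. As for the barrier against the own level, going from B3LYP-D3(BJ)/def2-SVP to M06-2X/def2-TZVP//B3LYP-D3(BJ)/def2-SVP, in electronic energy in the gas phase, raises the barrier, counted from the minimum at the reactant end of the path, by 3.4 kcal/mol.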